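The forecaster reasoned that the formyl hydrogen should move to the acetyl carbon as a hydride-like group inside a ring of four atoms. That reading can be set beside the drawn structures. The reactant is `CC(=O)OC=O`, and the products are `CC=O` and `O=C=O`; with labels the step is `C[C:1](=O)[O:6][CH:9]=O>>C[CH:1]=O.O=[C:9]=[O:6]`. Between reactant and products, C1-H9 forms, C9-H9 breaks and C1-O6 breaks. O6 stays bonded to C9 in both pictures, and the four reacting atoms C1, O6, C9 and H9 form the ring at the saddle point.

From there the forecaster argued that the angles in such a ring would suit neither carbonyl carbon. It reasoned that the acetyl carbon should help by taking up the hydride, and it thought that the formyl carbon should help by ending in a stable product. The forecaster judged that the geometric cost would still outweigh both aids, so it expected a high barrier. On the position of the saddle point, the forecaster thought that a stable product should pull it toward the reactant side. It reasoned also that the heavy-atom bond would have to be stretched a good deal so that the hydrogen could bridge the two carbons. Weighing the two, the forecaster concluded that the transition state should be central. For the geometry it expected C1-O6 to be lengthened beyond a normal ester single bond, and it expected C9-H9 to be stretched as well.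

The geometry of the calculation comes next. The saddle point shows 1.55 Å for C1-H9 and 1.29 Å for C9-H9 and 1.99 Å for C1-O6 at the transition state. For the two contacts of the migrating hydrogen, C1-H9 at the transition state, 1.55 Å, is longer than C9-H9, 1.29 Å. A word on definitions is needed at this point: by bond order is meant the Wiberg bond order in the IAO basis, by charge the IAO charge, at B3LYP-D3(BJ)/def2-SVP on the data set's geometries. On how far each bond has come: C1-H9 has made 31% of its change in bond order at the transition state, and C9-H9 has made 40% of its change in bond order. For the heavy-atom bond, C1-O6 has made 69% of its change in bond order. The calculation also gives a C9-O6 bond order of 1.44. Over the set of changing bonds, on average the three forming and breaking bonds stand at 47% of their change in bond order.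

The question of height needs a convention: the level is B3LYP-D3/TZVP in the gas phase and the energies are given in electronic energy, unless something else is named; a barrier is counted from the reactant as the data set optimised it on its own. The energies are the RGD1 data set's own, at B3LYP-D3/TZVP; the set assigned the saddle point to this reaction with a trained classifier and reports no path followed from it at a DFT level; bond orders and charges are ours, at B3LYP-D3(BJ)/def2-SVP on the data set's geometries. What is shown is therefore limited to three stationary pictures and the assignment just described. For the forward direction the calculation gives a barrier of 46.9 kcal/mol in electronic energy at B3LYP-D3/TZVP in the gas phase (above the reactant as the data set optimised it on its own). Between the two sides it gives a reaction energy of -9.4 kcal/mol in electronic energy at B3LYP-D3/TZVP in the gas phase (between the molecules of the two sides, each as the data set optimised it on its own). For the back reaction it gives a reverse barrier of 56.4 kcal/mol in electronic energy at B3LYP-D3/TZVP in the gas phase (above the separate products, each as the data set optimised it on its own).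

The verdicts can now be taken item by item. On the height: the blind forecast of 58.0 kcal/mol for the barrier in electronic energy at B3LYP-D3/TZVP in the gas phase (above the reactant as the data set optimised it on its own) came out 11.1 kcal/mol too high. On the bond to hydrogen that breaks: the blind forecast of 1.35 Å for C9-H9 at the transition state came out 0.06 Å too long, which counts as a hit. On the carbon-oxygen bond that breaks: the forecast of 1.85 Å for C1-O6 came out 0.14 Å too short, which counts as a hit. On the position of the saddle point: the blind forecast that the transition state would be central holds: this is a central transition state.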